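Let us start with what the forecaster could see, and what it had no access to. It had the two drawn structures, `[H]/[N:4]=[CH:2]/[O:3][CH2:1]C(N)=O` and `NC(=O)[CH2:1][NH:4][CH:2]=[O:3]`, the list of bonds that change, the level and the medium. It had no energy, no length and no bond order from any calculation.

What do you read off the drawings yourself? C1 is a methylene carbon bonded to O3 on one side and to a primary amide group on the other. O3 is bonded to C2, and C2 carries a double bond to N4. In the product C1 sits on N4. C1-O3 breaks and C1-N4 forms. The atoms C1, O3, C2 and N4 make up the ring of four atoms at the transition state.

How did the forecaster get from there to an energy? The forecaster pictured the methylene carbon pinched between the departing oxygen and the arriving nitrogen in a front-side displacement. It reasoned that such a migration should be costly, since the carbon could not reach a proper inversion geometry. The forecaster judged the nitrogen a decent nucleophile, but it thought the oxygen a poor leaving group unless the developing carbonyl assisted. The forecaster thought that the neighbouring amide group would give no help. On geometry, the forecaster argued that a four-centre migration should look nearly symmetric. It expected the breaking bond to be stretched while the forming bond was already partly made, and it expected the forming bond to be the slightly longer of the two. The forecaster concluded that the transition state would be central.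

Now to the optimised structures, and you can begin with geometry. At the start of the path the migrating carbon shows a C1-O3 distance of 1.43 Å at the reactant end of the path. At the saddle point you find a C1-O3 distance of 2.14 Å at the transition state. The forecast of 1.95 Å for C1-O3 was 0.19 Å too short. On the nitrogen side the same structure has a C1-N4 distance of 2.22 Å. For this contact, the forecast of 2.05 Å for C1-N4 was 0.17 Å too short. The path ends with a C1-N4 distance of 1.46 Å at the product end of the path.

How far have the bonds come by then? A word on definitions: the charges are IAO charges and the bond orders are of Wiberg's kind, in the IAO basis, at B3LYP-D3(BJ)/def2-SVP. C1-O3 has covered 60% of the way to its product bond order at the transition state, and C1-N4 has covered 37% of the way to its product bond order. The two forming and breaking bonds have made 49% of their change in bond order on average. Where the saddle point lies on the path: the blind forecast that the transition state would be central holds: the transition state is central.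

How high is the climb? The convention comes before any energy: barriers are counted from the minimum at the reactant end of the path; unless something else is named they are given in electronic energy, in the gas phase, at ωB97M-V/def2-TZVP//B3LYP-D3(BJ)/def2-SVP. Across the three methods, the barrier in electronic energy above the minimum at the reactant end of the path in the gas phase, always with the saddle point and the minima on both sides as optimised at B3LYP-D3(BJ)/def2-SVP, comes to 50.4 kcal/mol at B3LYP-D3(BJ)/def2-SVP, 60.3 kcal/mol at M06-2X/def2-TZVP and 55.5 kcal/mol at ωB97M-V/def2-TZVP. As to the height, the blind forecast of 48.0 kcal/mol for the barrier in electronic energy above the minimum at the reactant end of the path at ωB97M-V/def2-TZVP//B3LYP-D3(BJ)/def2-SVP in the gas phase was 7.5 kcal/mol too low.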